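Which bonds have to be made and broken in `COC[CH2:9][NH:5][CH:6]=O>>[H]/[N:5]=[CH:9]\COC.O=[CH2:6]`? C6-H9 has to form, while C9-H9 and N5-C6 have to break, and C9-N5 rises to a double bond. Steps of two public data sets, computed anew, with the same pattern of forming, breaking and order-changing bonds between the same elements make up its class.

Now take the reactant atom by atom with me. What is the molecule on the left? It is a formamide: read along the chain and you pass a methyl group, an ether oxygen, a methylene carbon, then C9, then N5, then C6. C6 is the formyl carbon; it carries one hydrogen and a double bond to oxygen, and its single bond to N5 makes the amide link. N5 bears one hydrogen and has two carbon neighbours, C6 and C9. C9 is a second methylene carbon: it carries two hydrogens, one of them H9, and its other neighbours are N5 and the methylene carbon of the methoxymethyl group. Notice that the ether oxygen stands outside the named atoms; you find it unchanged on the right.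

Where does H9 go? From C9 across to C6, the carbon on the other side of N5. You have one molecule on the left and two on the right. At the saddle point the reacting atoms C9, N5, C6 and H9 form a ring of four atoms.

What is new on the right? One product is an imine: N5 keeps its own hydrogen and is doubly bonded to C9, which bears one hydrogen and the methoxymethyl group. The other is formaldehyde, C6 with its oxygen, its original hydrogen and the former H9.

How high is the barrier of this step?

Both barriers are electronic energies in the gas phase, counted from the minimum at the reactant end of the path, on geometries from B3LYP-D3(BJ)/def2-SVP. At M06-2X/def2-TZVP this step's barrier is 90.9 kcal/mol, at ωB97M-V/def2-TZVP 89.9 kcal/mol: a move by -1.0 kcal/mol. For that change the class's median is -1.1 kcal/mol over 86 steps computed alike; eight of ten lie between -2.0 kcal/mol and -0.3 kcal/mol; this step lies inside that span. What to allow for on a next step of this class computed alike: 0.9 kcal/mol around the barrier at M06-2X/def2-TZVP with the class's median added, as in eight of ten or more of these steps. For this step the sum is 89.8 kcal/mol and the barrier at ωB97M-V/def2-TZVP 89.9 kcal/mol: 0.1 kcal/mol apart, within the allowance; without the median added the miss is 1.0 kcal/mol; this step is itself among the 86 steps counted.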